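A: The forecaster could see the structures, the list of bonds that change, the level and the medium. What it could not see was any number of the calculation.

B: Then show me what it saw.

A: The step as drawn is `[H]/N=[C:9](\[C:4](C)=O)[C:2](C)(C)[NH2:7]>>C[C:2](C)=[C:9]=N.C[C:4](=O)[NH2:7]`.

B: Read that off for me. What is joined to what?

A: C2 bears two methyl groups and the amino nitrogen N7, and it is joined to C9. C9 bears the imine nitrogen and is joined to C4, the carbonyl carbon of the acetyl group. On the right, N7 stands on C4 in acetamide, and C2 and C9 share the cumulated double bonds of the ketenimine. So C4-N7 forms, C9-C4 breaks, C2-N7 breaks, and C2-C9 rises to a double bond.

B: Which atoms make up the ring at the transition state?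

A: N7, C2, C9 and C4, a ring of four atoms.

B: What did the forecaster make of that ring?

A: The forecaster pictured the amine lone pair adding to C4 as the other two bonds let go. It reasoned that such a ring would be poorly aligned for orbital overlap. It thought the two methyl groups on C2 and the electrophilic C4 would help. It expected the ketenimine to be energetically demanding and the charge-separated ring to be poorly stabilized in the gas phase. The forecaster judged that these costs should outweigh that help, and it guessed a figure for the barrier.

B: And the geometry?

A: The forecaster expected the addition at C4 to be well along when the other bonds let go, so C4-N7 should be the shorter of the two nitrogen contacts. It thought both would lie roughly midway between bonded and nonbonded distances. It concluded that bond making and bond breaking would be evenly advanced and the transition state central.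

B: How high does the path climb?

A: Unless something else is named, an energy here is an electronic energy at ωB97M-V/def2-TZVP on geometries from B3LYP-D3(BJ)/def2-SVP in the gas phase, and a barrier is counted from the minimum at the reactant end of the path. The calculation gives a barrier in electronic energy above the minimum at the reactant end of the path at ωB97M-V/def2-TZVP//B3LYP-D3(BJ)/def2-SVP in the gas phase that comes to 68.8 kcal/mol. The blind forecast of 42.0 kcal/mol for the barrier in electronic energy above the minimum at the reactant end of the path at ωB97M-V/def2-TZVP//B3LYP-D3(BJ)/def2-SVP in the gas phase came out 26.8 kcal/mol too low.

B: And the balance of the step?

A: The path closes with a 4.9 kcal/mol reaction energy in electronic energy between the minima at the two ends of the path at ωB97M-V/def2-TZVP//B3LYP-D3(BJ)/def2-SVP in the gas phase.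

B: Now the new bond to C4.

A: The optimised structure has C4-N7 at 1.53 Å at the transition state. The forecast of 1.85 Å for C4-N7 came out 0.32 Å too long. For scale, take C4-N7 at 1.36 Å at the product end of the path.

B: And the old bond from the nitrogen to C2?

A: Take C2-N7 at 1.47 Å at the reactant end of the path for scale, and then C2-N7 at 2.24 Å at the transition state. The forecast of 2.05 Å for C2-N7 came out 0.19 Å too short.

B: What about the carbon-carbon bond that breaks?

A: The computed geometry goes from C9-C4 at 1.55 Å at the reactant end of the path to C9-C4 at 1.69 Å at the transition state.

B: How far has each bond come at the top of the path?

A: By bond order is meant the Wiberg bond order in the IAO basis, by charge the IAO charge, at B3LYP-D3(BJ)/def2-SVP. C4-N7 stands at 69% of its change in bond order at the transition state, and C2-N7 stands at 73% of its change in bond order. C9-C4 stands at 29% of its change in bond order. Alongside these stands C2-C9 with a bond order of 1.15.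

B: And the overall look of the transition state?

A: On average the three forming and breaking bonds stand at 57% of their change in bond order. The blind forecast that the transition state would be central holds: the transition state is central.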